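Which bonds must be made and broken here, label by label? You read them off the reaction as drawn: `C[C:9](C)=[C:6]=O.C1C[CH:5]=[CH:1]1>>C[C:9]1(C)[C:6](=O)[C@H:1]2CC[C@@H:5]12`. The step drawn here, read from left to right, is a [2+2] cycloaddition of a ketene with an alkene to a cyclobutanone. What do you start from? The ketene is `C[C:9](C)=[C:6]=O`: C9 bears two methyl groups and is double-bonded to C6, which is double-bonded to oxygen. The alkene is `C1C[CH:5]=[CH:1]1`: C1 and C5 are the two doubly bonded carbons of a four-membered ring, each with one hydrogen, and two methylene groups complete that ring. C9-C5 forms and C6-C1 forms. C9-C6 drops to a single bond, and C1-C5 drops to a single bond. What is new in `C[C:9]1(C)[C:6](=O)[C@H:1]2CC[C@@H:5]12`? A second four-membered ring of C9, C6, C1 and C5 shares two carbons with the old ring, and in it C6 is a ketone carbon. Geometries from B3LYP-D3(BJ)/def2-SVP; on them electronic energies in the gas phase, barriers from the separated molecules. The barrier of this step: 26.0 kcal/mol at B3LYP-D3(BJ)/def2-SVP; 28.8 kcal/mol at B3LYP-D3(BJ)/def2-TZVP; the move, +2.8 kcal/mol. Over 76 steps of the class, computed alike, that change has a median of +2.8 kcal/mol; its middle eight tenths run from +2.0 kcal/mol to +4.0 kcal/mol: this step lies inside that span. What carries over to a next step computed alike is the barrier at B3LYP-D3(BJ)/def2-SVP plus the class's median, with an allowance of 1.2 kcal/mol, as an estimate of the barrier at B3LYP-D3(BJ)/def2-TZVP: in the class itself that held for eight of ten or more of the steps. On this step itself the barrier at B3LYP-D3(BJ)/def2-SVP lies 2.8 kcal/mol from the one at B3LYP-D3(BJ)/def2-TZVP; the median added brings it to 28.8 kcal/mol, 0.0 kcal/mol away: within the allowance. This step is itself among the 76 steps counted.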